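The forecaster could see the drawn structures and the bonds that change, and it could see no number of the calculation. The step as drawn is `CCO[C:2]1=[C:5](C)[O:3][C:7](=[O:4])[C:6]1=[O:1]>>CCO[C:2]([C:5](C)=[O:3])=[C:6]=[O:1].[C-:7]#[O+:4]`. As drawn, from left to right, this step is a loss of carbon monoxide from a furan-2,3-dione to an alpha-oxoketene.

The drawn ring has five atoms: C2, C5, O3, C7 and C6. C2 bears the ethoxy group and C5 bears the methyl group, while C7 carries O4 and C6 carries O1. Two bonds break, O3-C7 and C7-C6, and C7 departs with O4 as carbon monoxide. What has to be known? How much the crossing costs, how far the two bonds stretch on the way, and where on the path the saddle point lies.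

The forecaster reasoned that the two adjacent ring carbonyl groups primed the ring to fragment. It reasoned that the ethoxy group on C2 would push electron density toward C6 and O1 and ease the making of the ketene, but it mistook the direction of that push, which in the drawn ring is toward C5. The forecaster expected these features to shape the height of the barrier. The forecaster thought that O3-C7, as the weaker and more polar bond, would stretch further, though it probably mistook which bond starts out weaker: in bond order at least, that should be C7-C6, between the two carbonyl groups. It expected C7-C6 to trail somewhat and still be well extended. The forecaster concluded that both bonds would be partly broken at roughly the midpoint, and that the transition state would be central.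

Now the tests, beginning with the cost of the crossing. Energies are given in enthalpy at ωB97M-V/def2-TZVP//B3LYP-D3(BJ)/def2-SVP in the gas phase, unless something else is named, and a barrier is counted from the minimum at the reactant end of the path. In the calculation, the barrier in enthalpy above the minimum at the reactant end of the path in the gas phase, always with the saddle point and the minima on both sides as optimised at B3LYP-D3(BJ)/def2-SVP, comes to 31.5 kcal/mol at B3LYP-D3(BJ)/def2-SVP, 30.4 kcal/mol at B3LYP/6-31G(d), 29.5 kcal/mol at B3LYP-D3(BJ)/6-31G(d), 31.5 kcal/mol at ωB97X-D/6-311+G(d,p) and 30.2 kcal/mol at ωB97M-V/def2-TZVP. The blind forecast of 30.0 kcal/mol for the barrier in enthalpy above the minimum at the reactant end of the path at ωB97M-V/def2-TZVP//B3LYP-D3(BJ)/def2-SVP in the gas phase came out 0.2 kcal/mol too low, which counts as a hit.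

What lies between the two ends of the path as a whole? The computed step carries a reaction energy of 17.7 kcal/mol in enthalpy between the minima at the two ends of the path at ωB97M-V/def2-TZVP//B3LYP-D3(BJ)/def2-SVP in the gas phase. And how many saddle points stand on the way? The path has a single stage, and the saddle point has a single imaginary frequency of 161i cm-1. Which bond carries that motion? O3-C7 makes up 35% of the stretching of the two breaking bonds in the imaginary mode, and C7-C6 makes up 65% of the stretching of the two breaking bonds in the imaginary mode.

Distances come next, one bond at a time. For O3-C7, the path opens with an O3-C7 distance of 1.38 Å at the reactant end of the path and reaches an O3-C7 distance of 2.19 Å at the transition state. The forecast of 2.00 Å for O3-C7 came out 0.19 Å too short. The other breaking bond starts from a C7-C6 distance of 1.56 Å at the reactant end of the path and arrives at a C7-C6 distance of 2.19 Å at the transition state. The forecast of 1.85 Å for C7-C6 came out 0.34 Å too short.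

A distance alone leaves open what remains of a bond, and a second measure has to stand beside it. By bond order is meant the Wiberg bond order in the IAO basis, by charge the IAO charge, at B3LYP-D3(BJ)/def2-SVP. The optimised saddle point has O3-C7 with a bond order of 0.19 at the transition state and C7-C6 with a bond order of 0.28. Around these two stand C7-O4 with a bond order of 2.43, C6-O1 with a bond order of 1.97 and C6-C2 with a bond order of 1.43. The remaining pair in the ring shows O3-C5 with a bond order of 1.65 and C2-C5 with a bond order of 1.13. Where, then, does the saddle point lie on the path? O3-C7 has covered 82% of the way to its product bond order, and C7-C6 has covered 68% of the way to its product bond order. On average the two breaking bonds stand at 75% of their change in bond order. The blind forecast that the transition state would be central does not hold: the saddle point is late.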